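Look at the reactant `C1CCC([C@@H:4]([O:5][CH:7]=[CH2:9])[CH:3]=[CH2:2])C1` and read off what sits where. C4 is a carbon with three neighbours that matter to us: a cyclopentyl ring, the ether oxygen O5, and the vinyl group made of C3 and C2. On its other side O5 carries a second vinyl group, C7 and C9. Now look at the product `C1CCC(/[CH:4]=[CH:3]/[CH2:2][CH2:9][CH:7]=[O:5])C1`. Here C7 and O5 make up an aldehyde, C9 and C2 are neighbouring methylene groups, and the alkene lies between C4 and C3, next to the cyclopentyl ring.

What has to happen to the bonds? C9-C2 forms and O5-C4 breaks. C7-O5 rises to a double bond, and so does C4-C3. C9-C7 drops to a single bond, and so does C3-C2. The reacting atoms form a ring of six atoms at the transition state, and its shape is a chair.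

What would you expect from the structures alone? A forecaster who saw no number reasoned that trading a carbon-carbon double bond for a carbonyl group should release energy. It reasoned that the bond changes should therefore run in one stage with no intermediate. The forecaster argued that such a release of energy should put the transition state on the reactant side, and it guessed early. The forecaster thought that the alkyl ring on C4 would support positive character there as the carbon-oxygen bond stretches. It expected the breaking of O5-C4 to come before the forming of C9-C2 for that reason. The forecaster assumed that the same group should bring the barrier down somewhat from that of an allyl vinyl ether with no substituent.

Now walk along the path with me. Two conventions come before anything else: charges are IAO charges and bond orders are Wiberg bond orders in the IAO basis, and what follows is electronic energy at B3LYP-D3(BJ)/def2-SVP in the gas phase wherever nothing else is named, with each barrier counted from the minimum at the reactant end of the path.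

Where do the two ends of the new bond stand at the start of the stretch, and what does the carbon-oxygen bond look like there? In the calculation, 3% into the stretch of the path in which the bonds change, the electronic energy at B3LYP-D3(BJ)/def2-SVP in the gas phase stands at 11.6 kcal/mol above the minimum at the reactant end of the path; C9-C2 is 2.77 Å long (bond order 0.04), O5-C4 is 1.50 Å long (0.85).

How high is the top? The computed path has a barrier in electronic energy above the minimum at the reactant end of the path at B3LYP-D3(BJ)/def2-SVP in the gas phase that comes to 24.6 kcal/mol. A single-point energy on the same geometry gives a barrier in electronic energy above the minimum at the reactant end of the path at ωB97M-V/def2-TZVP//B3LYP-D3(BJ)/def2-SVP in the gas phase that comes to 30.6 kcal/mol. As for the height, the blind forecast of 27.0 kcal/mol for the barrier in electronic energy above the minimum at the reactant end of the path at B3LYP-D3(BJ)/def2-SVP in the gas phase came out 2.4 kcal/mol too high.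

Where on the stretch does that top lie? The optimised saddle point answers: the transition state comes at 43% of the stretch of the path in which the bonds change. The blind forecast that the transition state would be early does not hold: judged by how far the bond changes have come, the transition state is central.

Next, keep your eye on the same two bonds at the saddle point: at the transition state, O5-C4 is further along than C9-C2. On the matter of sequence, the blind forecast that O5-C4 would change before C9-C2 along the path has the numbers leaning in its favour: they put O5-C4 ahead at the transition state, though not by enough on every measure for a firm call.

What about the shape of the profile? The forecast that the path would run in one stage holds: the path has a single stage.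

Finally go to the product end and look once again at the distance between C9 and C2 and at the gap between O5 and C4: 100% into the stretch of the path in which the bonds change, the electronic energy at B3LYP-D3(BJ)/def2-SVP in the gas phase stands at 3.8 kcal/mol below the minimum at the reactant end of the path; C9-C2 is 1.61 Å long (bond order 0.93), O5-C4 is 2.41 Å long (0.04).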